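A: Which bonds change in `CC/[C:7]([C:3](=[OH+])[CH:5]=[CH2:2])=[CH:6]\F>>CC[C:7]1=[C:3](O)[CH+:5][CH2:2][C@H:6]1F`?

B: Take C2-C6: this new bond forms and joins the two ends of the chain. No bond breaks in the drawing. C2-C5 drops to a single bond, and so do C7-C6 and the bond from C3 to oxygen, while C3-C7 rises to a double bond. The drawn product holds a five-membered ring, and the formal positive charge stands on oxygen on the left and on C5 on the right.

As drawn, from left to right, this step is a Nazarov cyclisation.

Now look at what sits on these atoms. C2 is a methylene end, while C6 carries the fluorine and one hydrogen. C7 bears the ethyl group, and C3 bears the oxygen. So the two ends of the new bond are different atoms in different surroundings. What charges do they carry, how close do they come at the saddle point, and how far has each bond changed there?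

One convention comes in here: by bond order is meant the Wiberg bond order in the IAO basis, by charge the IAO charge, at B3LYP-D3(BJ)/def2-SVP. The calculation has C2 with a charge of -0.16 e at the reactant end of the path and C6 with a charge of 0.27 e. Next on the path come C2 with a charge of -0.20 e at the transition state and C6 with a charge of 0.23 e.

For the geometry, the optimised saddle point has a C2-C6 distance of 2.10 Å, and the ring closes at a C2-C6 distance of 1.54 Å at the product end of the path.

How far along is the new bond? The structure shows a C2-C6 bond order of 0.42 at the transition state, and C2-C6 has covered 42% of the way to its product bond order.

And the bonds around it? Here we find a C2-C5 bond order of 1.43, a C7-C6 bond order of 1.31 and a C5-C3 bond order of 1.33.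

Where does this point lie between the two ends, and does the path pause on the way? The transition state is central, and the path runs in one stage.

How high is the climb? For the energies, the level is ωB97M-V/def2-TZVP//B3LYP-D3(BJ)/def2-SVP in the gas phase and the energies are given in electronic energy, unless something else is named; a barrier is counted from the minimum at the reactant end of the path. The calculation gives a barrier in electronic energy above the minimum at the reactant end of the path at ωB97M-V/def2-TZVP//B3LYP-D3(BJ)/def2-SVP in the gas phase that comes to 15.3 kcal/mol.

Where does the step end? It closes with a reaction energy in electronic energy between the minima at the two ends of the path at ωB97M-V/def2-TZVP//B3LYP-D3(BJ)/def2-SVP in the gas phase that comes to -4.4 kcal/mol.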